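In `CO[C:8](=[O:6])[N-:1][N+:4]#[C:9]c1ccccc1F>>CO[c:8]1[o:6][c:9](-c2ccccc2F)[n:4][n:1]1` one bond has to be made, C9-O6, and none has to be broken outright. As drawn, from left to right, this step is a ring closure of an N-acyl nitrile imine to a 1,3,4-oxadiazole. The ring closes through the carbonyl oxygen of the alkoxycarbonyl group on nitrogen, not through that group's alkoxy oxygen. As drawn, C9 carries the fluorophenyl ring and is triply bonded to N4, which bears a formal positive charge. N1 bears the formal negative charge and links N4 to C8, the carbonyl carbon that holds O6 and the methoxy group. The two formal charges cancel, and the reactant is neutral overall. The chain O6, C8, N1, N4, C9 has five atoms, so joining its ends gives a five-membered ring. In that ring C9 still carries the fluorophenyl ring and C8 the methoxy group. As the product is drawn, N1-C8 gains double-bond character, C9-N4 drops from a triple to a double bond and C8-O6 drops to a single bond. For the questions ahead, by bond order is meant the Wiberg bond order in the IAO basis, by charge the IAO charge, at B3LYP-D3(BJ)/def2-SVP. How far apart are C9 and O6 at the transition state, and how far has their bond come? At that saddle point the optimised structure has C9-O6 measuring 2.22 Å at the transition state, and the ring of the finished molecule has C9-O6 measuring 1.38 Å at the product end of the path. The same saddle point carries C9-O6 with a bond order of 0.24 at the transition state; C9-O6 has covered 21% of the way to its product bond order. What has happened elsewhere in the chain? There the transition state has C9-N4 with a bond order of 2.17, N1-C8 with a bond order of 1.19 and C8-O6 with a bond order of 1.55. What do the charges do on the two atoms that meet? The carbon end has C9 with a charge of 0.10 e at the reactant end of the path, then C9 with a charge of 0.21 e at the transition state. The oxygen end has O6 with a charge of -0.49 e at the reactant end of the path, then O6 with a charge of -0.48 e at the transition state. Where between reactant and product does this structure lie? The transition state is early, and along the path the bonds change in one stage. How high is the climb to it, and where does the step end? Unless the sentence names something else, read every energy as free energy (low modes after Grimme, 1 atm) at ωB97M-V/def2-TZVP on geometries from B3LYP-D3(BJ)/def2-SVP in the gas phase and every barrier as measured from the reactant at its lowest located minimum. For the climb, the calculation gives a barrier that comes to 10.1 kcal/mol above the reactant at its lowest located minimum, in free energy (low modes after Grimme, 1 atm) at ωB97M-V/def2-TZVP//B3LYP-D3(BJ)/def2-SVP in the gas phase. The closed ring stands at the end of the path, with a reaction energy that comes to -26.9 kcal/mol between the reactant and the product, each at its lowest located minimum, in free energy (low modes after Grimme, 1 atm) at ωB97M-V/def2-TZVP//B3LYP-D3(BJ)/def2-SVP in the gas phase.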